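Which bonds have to be made and broken in `Fc1ccc([N:6]=[N+:5]=[N-:7])cc1.CS(=O)(=O)/[CH:2]=[CH:3]/C>>CS(=O)(=O)[C@@H:2]1[N:7]=[N:5][N:6](c2ccc(F)cc2)[C@H:3]1C`? N6-C3 and N7-C2 form, and no bond is drawn as broken. N6-N5 drops to a single bond, and C3-C2 drops to a single bond. N7-N5 is drawn double on both sides.

Which atoms carry what? N6 bears the fluorophenyl ring, N5 is the middle atom of the azide, and N7 is its free end. C2 bears the methylsulfonyl group and C3 bears the methyl group. The product is a five-membered ring made of C2, N7, N5, N6 and C3, and the formal charges of the azide are gone from it.

The step drawn here, read from left to right, is a 1,3-dipolar cycloaddition of an azide to an alkene.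

Where do the structures come from? The saddle point and the minima on both sides were optimised at B3LYP-D3(BJ)/def2-SVP, and every other level in this account is a single point on those structures. At the saddle point the reacting atoms form a ring of five atoms.

How high is the barrier at the level of the optimisation, and how much energy separates the two sides? What follows is electronic energy at B3LYP-D3(BJ)/def2-SVP in the gas phase, with each barrier counted from the separated molecules, wherever nothing else is named. The calculation gives a barrier of 9.4 kcal/mol at B3LYP-D3(BJ)/def2-SVP in the gas phase, in electronic energy, above the separated molecules. The two sides are separated by a -30.9 kcal/mol reaction energy at B3LYP-D3(BJ)/def2-SVP in the gas phase, in electronic energy, between the separate, relaxed molecules of the two sides.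

What part of that barrier belongs to the dispersion term? At B3LYP-D3(BJ)/def2-SVP, in electronic energy, the D3(BJ) dispersion term lowers the barrier, counted from the separated molecules, by 10.4 kcal/mol.

What comes out when that term is taken away and the basis set is kept? This step then has a barrier of 19.8 kcal/mol at B3LYP/def2-SVP//B3LYP-D3(BJ)/def2-SVP in the gas phase, in electronic energy, above the separated molecules. Its two sides are separated by a -21.7 kcal/mol reaction energy at B3LYP/def2-SVP//B3LYP-D3(BJ)/def2-SVP in the gas phase, in electronic energy, between the separate, relaxed molecules of the two sides.

And when the basis set is exchanged as well? The saddle point now stands at a barrier of 19.2 kcal/mol at B3LYP/6-31G(d)//B3LYP-D3(BJ)/def2-SVP in the gas phase, in electronic energy, above the separated molecules. For the two sides, the same level has a -21.6 kcal/mol reaction energy at B3LYP/6-31G(d)//B3LYP-D3(BJ)/def2-SVP in the gas phase, in electronic energy, between the separate, relaxed molecules of the two sides. Measured against the starting level, going from B3LYP-D3(BJ)/def2-SVP to B3LYP/6-31G(d)//B3LYP-D3(BJ)/def2-SVP, in electronic energy in the gas phase, raises the barrier, counted from the separated molecules, by 9.8 kcal/mol.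

What do the levels built on other names give, each with its dispersion term or its own treatment of it? The first of them assigns the step a barrier of 14.7 kcal/mol at PBE0-D3(BJ)/def2-TZVP//B3LYP-D3(BJ)/def2-SVP in the gas phase, in electronic energy, above the separated molecules. Its value for the two sides is a -31.2 kcal/mol reaction energy at PBE0-D3(BJ)/def2-TZVP//B3LYP-D3(BJ)/def2-SVP in the gas phase, in electronic energy, between the separate, relaxed molecules of the two sides. Set against the starting level, going from B3LYP-D3(BJ)/def2-SVP to PBE0-D3(BJ)/def2-TZVP//B3LYP-D3(BJ)/def2-SVP, in electronic energy in the gas phase, raises the barrier, counted from the separated molecules, by 5.3 kcal/mol.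

One level remains to be asked. There the step has a barrier of 16.5 kcal/mol at ωB97M-V/def2-TZVP//B3LYP-D3(BJ)/def2-SVP in the gas phase, in electronic energy, above the separated molecules. The two sides stand apart by a -31.0 kcal/mol reaction energy at ωB97M-V/def2-TZVP//B3LYP-D3(BJ)/def2-SVP in the gas phase, in electronic energy, between the separate, relaxed molecules of the two sides. Finally, going from B3LYP-D3(BJ)/def2-SVP to ωB97M-V/def2-TZVP//B3LYP-D3(BJ)/def2-SVP, in electronic energy in the gas phase, raises the barrier, counted from the separated molecules, by 7.1 kcal/mol.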